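Start at the reactant end of the path, before any bond has started to change, with the whole step as drawn: `C[C@H](c1ccccc1F)[CH:7]=[O+:2][BH-:8](C)C>>C[C@H](c1ccccc1F)[CH2:7][O:2][B:8](C)C`. The structure on the left, without its labels, is `C[BH-](C)[O+]=C[C@H](C)c1ccccc1F`, and the one on the right is `CB(C)OC[C@H](C)c1ccccc1F`. The step drawn here, read from left to right, is a hydride shift from boron to carbon in the Lewis adduct of a borane and a carbonyl compound.

Take the left-hand structure atom by atom. C7 is the carbon of an aldehyde group: it is joined to O2 by a double bond, and it carries one hydrogen of its own. O2 bears the formal plus charge and is also joined to B8, which bears the formal minus charge. Besides O2, B8 holds two methyl groups and the hydrogen H8, four bonds in all. The remaining neighbour of C7 is a carbon with three groups on it: a hydrogen, a methyl group and a phenyl ring. That ring carries a fluorine on the ring carbon next to the point of attachment. This neighbouring carbon is a stereocentre, drawn with the same configuration on both sides of the arrow, and none of its bonds is among those that change.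

Now the step itself. B8 and C7 are both bonded to O2, so H8 moves between two atoms that share a neighbour. One bond breaks, B8-H8, and one new bond forms, H8-C7. C7-O2 drops to a single bond. B8 and O2 stay joined, by a single line in both drawings.

The right-hand structure is neutral, with both formal charges gone. C7 now carries two hydrogens, the former H8 being one of them, and it has become a methylene group between O2 and the stereocentre. O2 links that methylene carbon to B8. B8 has three bonds, to O2 and to its two methyl groups.

That leaves one question about the path between these two structures. How far have H8-C7 and B8-H8 come at the saddle point, and where does this step stand among others of its class?

A bond's progress is the share made of its change in Wiberg bond order from end to end of the path; the energies, electronic, in the gas phase, at B3LYP-D3(BJ)/def2-SVP, count from the minimum at the reactant end of the path. 11.7 kcal/mol is the barrier, -48.4 kcal/mol the reaction energy. At the saddle point H8-C7 measures 1.94 Å (bond order 0.10) and B8-H8 measures 1.26 Å (bond order 0.80). On the mean the two forming and breaking bonds have come 13% of their way at the saddle point; the 85 steps of its class computed alike show a median of 10%, eight of ten between 4% and 14%: this step lies at the upper edge of that span, within a point of its end. Halved at the median of their reaction energies, -37.5 kcal/mol, these steps show a median of 12% at the saddle points of the more downhill half and of 10% in the other half: 2 points apart, the more downhill half the further along, but step by step the tie is weak (a correlation of -0.16 between reaction energy and progress; short of -0.50): in this class the two halves do not part clearly; this step is of the more downhill half. Three classes computed alike, in the order of their median reaction energies, each with that median and with the median of how far the bonds have come at its saddle points: this step's class, 85 steps: -37.5 kcal/mol, 10%; a Chapman rearrangement, 111 steps: -18.7 kcal/mol, 46%; a Chugaev elimination, 61 steps: +3.3 kcal/mol, 45%. Within 6 points of the median of this step's class: there lie eight of ten or more of its steps, and so much a next step of the class has to allow for.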